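The diene `F/[CH:6]=[CH:9]/[CH:4]=[CH2:5]` carries a fluorine on its end carbon C6, and its other end, C5, is a methylene end. The aldehyde `Fc1cc(F)cc([CH:3]=[O:2])c1` carries an aromatic ring with two fluorines on its carbonyl carbon C3, which is joined to the oxygen O2. The whole step is `F/[CH:6]=[CH:9]/[CH:4]=[CH2:5].Fc1cc(F)cc([CH:3]=[O:2])c1>>Fc1cc(F)cc([C@H:3]2[C@@H:6](F)[CH:9]=[CH:4][CH2:5][O:2]2)c1`. As drawn, from left to right, this step is a hetero-Diels-Alder reaction of a diene with a heterodienophile. C6-C3 and C5-O2 form, so a six-membered ring containing O2 closes. C9-C4 rises to a double bond, while C6-C9, C4-C5 and C3-O2 each drop to a single bond.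

The forecaster reasoned that an aldehyde and this diene should react sluggishly with no acid to activate the carbonyl. It reasoned that the strong, polarized pi bond of the carbonyl would make a poor partner. The forecaster thought the two ring fluorines would help a little, and it reasoned that the fluorine on C6 would leave the diene weakly nucleophilic. The forecaster reasoned that two diene pi bonds and one carbonyl pi bond would be traded for two sigma bonds and one new pi bond. It expected the lost carbonyl pi bond to keep the net gain smaller than in an all-carbon version. It expected a reaction running downhill.

Here the level is ωB97M-V/def2-TZVP//B3LYP-D3(BJ)/def2-SVP in the gas phase, energies are told in electronic energy and a barrier is measured from the separated molecules, save where something else is named. The endo transition state, with its reacting atoms in a ring of six, stands at a barrier of 24.5 kcal/mol in electronic energy above the separated molecules at ωB97M-V/def2-TZVP//B3LYP-D3(BJ)/def2-SVP in the gas phase. The blind forecast of 33.0 kcal/mol for the barrier in electronic energy above the separated molecules at ωB97M-V/def2-TZVP//B3LYP-D3(BJ)/def2-SVP in the gas phase lies 8.5 kcal/mol over the calculated value.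

The first correction to the bare electronic energy is the zero-point term, which brings a barrier of 26.4 kcal/mol in electronic energy with zero-point energy above the separated molecules at ωB97M-V/def2-TZVP//B3LYP-D3(BJ)/def2-SVP in the gas phase. Enthalpy comes next, with a barrier of 25.4 kcal/mol in enthalpy above the separated molecules at ωB97M-V/def2-TZVP//B3LYP-D3(BJ)/def2-SVP in the gas phase. The step to free energy yields a barrier of 39.8 kcal/mol in free energy (harmonic, 1 atm) above the separated molecules at ωB97M-V/def2-TZVP//B3LYP-D3(BJ)/def2-SVP in the gas phase. Treating the low modes after Grimme leads to a barrier of 40.8 kcal/mol in free energy (low modes after Grimme, 1 atm) above the separated molecules at ωB97M-V/def2-TZVP//B3LYP-D3(BJ)/def2-SVP in the gas phase.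

The standard state of a free energy of dissolved molecules is the reference concentration at which each species is counted, given in moles per litre where a gas uses a pressure. On that molar scale the calculation has a barrier of 37.9 kcal/mol in free energy (harmonic, 1 M) above the separated molecules at ωB97M-V/def2-TZVP//B3LYP-D3(BJ)/def2-SVP in the gas phase. The low-mode treatment on the same scale brings a barrier of 38.9 kcal/mol in free energy (low modes after Grimme, 1 M) above the separated molecules at ωB97M-V/def2-TZVP//B3LYP-D3(BJ)/def2-SVP in the gas phase.

The count can also start at the complex that the partners form, and there the calculation finds a barrier of 27.4 kcal/mol in electronic energy above the complex of the two partners at ωB97M-V/def2-TZVP//B3LYP-D3(BJ)/def2-SVP in the gas phase. From this same zero, the free energy with Grimme's low modes stands at a barrier of 31.1 kcal/mol in free energy (low modes after Grimme, 1 atm) above the complex of the two partners at ωB97M-V/def2-TZVP//B3LYP-D3(BJ)/def2-SVP in the gas phase.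

The step ends in a -20.3 kcal/mol reaction energy in electronic energy between the minima at the two ends of the path at ωB97M-V/def2-TZVP//B3LYP-D3(BJ)/def2-SVP in the gas phase. The geometry method yields a -17.5 kcal/mol reaction energy in electronic energy between the minima at the two ends of the path at B3LYP-D3(BJ)/def2-SVP in the gas phase. The two sides show a -24.9 kcal/mol reaction energy in electronic energy between the separate, relaxed molecules of the two sides at ωB97M-V/def2-TZVP//B3LYP-D3(BJ)/def2-SVP in the gas phase. The blind forecast of -13.0 kcal/mol for the reaction energy in electronic energy between the separate, relaxed molecules of the two sides at ωB97M-V/def2-TZVP//B3LYP-D3(BJ)/def2-SVP in the gas phase lies 11.9 kcal/mol over the calculated value.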